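What happens to the atoms of this ring, and where on the path is the top of the climb?

A good question, and we can take it slowly. Start with the groups on the reacting atoms in the reaction as drawn, `CO[C:1]1=[N:7][C@H:5](c2ccncc2)[CH2:9]1>>CO[C:1](/[N:7]=[CH:5]/c1ccncc1)=[CH2:9]`. C1 carries the methoxy group and has a double bond to N7. C5 carries the pyridyl group and a single hydrogen, and it is bonded to N7 on one side and to C9 on the other. C9 is a methylene carbon, and it joins back to C1. The reactant has a four-membered ring. On the right of the arrow that ring is gone: the atoms form an open chain, with the methylene end C9, then C1 with its methoxy group, then N7, then C5 with the pyridyl group.

The step drawn here, read from left to right, is a four-electron ring opening of a 1-azetine.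

Now compare the two sides bond by bond. C9-C5 breaks. C9-C1 rises to a double bond. N7-C5 rises to a double bond. C1-N7 drops to a single bond. The methoxy group stays on C1 and the pyridyl group stays on C5.

Before we walk along the path, two conventions. The level is B3LYP-D3(BJ)/def2-SVP in the gas phase and the energies are given in electronic energy, unless something else is named; a barrier is counted from the minimum at the reactant end of the path. The bond orders are of Wiberg's kind, in the IAO basis.

In how many stages do the bonds change? Along the path the bonds change in one stage.

Keep your eye on C9-C5 as we leave the reactant end. 27% into the stretch of the path in which the bonds change, the electronic energy at B3LYP-D3(BJ)/def2-SVP in the gas phase stands at 26.4 kcal/mol above the minimum at the reactant end of the path; C9-C5 is 2.02 Å long (bond order 0.73).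

Where does the transition state lie? The transition state comes at 42% of the stretch of the path in which the bonds change, and judged by how far the bond changes have come, the transition state is central.

How high does the climb reach? For that climb, the calculation finds a barrier in electronic energy above the minimum at the reactant end of the path at B3LYP-D3(BJ)/def2-SVP in the gas phase that comes to 29.9 kcal/mol. Beside it stands a barrier in electronic energy above the minimum at the reactant end of the path at ωB97M-V/def2-TZVP//B3LYP-D3(BJ)/def2-SVP in the gas phase that comes to 35.3 kcal/mol.

And where does C9-C5 stand in its own change? C9-C5 is half changed at 43% of the stretch of the path in which the bonds change.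

Now go on along the path and look at C9-C5 again. 95% into the stretch of the path in which the bonds change, the electronic energy at B3LYP-D3(BJ)/def2-SVP in the gas phase stands at 14.5 kcal/mol above the minimum at the reactant end of the path; C9-C5 is 2.59 Å long (bond order 0.14). At 95% of that stretch the path is not yet at its end: the energy there lies 14.7 kcal/mol above the minimum at the product end of the path. The step as a whole has a -0.2 kcal/mol reaction energy in electronic energy between the minima at the two ends of the path at B3LYP-D3(BJ)/def2-SVP in the gas phase. B3LYP-D3(BJ)/def2-SVP puts this step's reaction energy too low: on the same geometries ωB97M-V/def2-TZVP gives +6.4 kcal/mol. In electronic energy the step is therefore uphill, not downhill.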